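`CC[N+:8](=[CH2:3])[O-:4].C[C:5]([N+](=O)[O-])=[CH2:7]>>CC[N:8]1[CH2:3][C@@:5](C)([N+](=O)[O-])[CH2:7][O:4]1`

`C1CC1[N+:8](=[CH2:3])[O-:4].C[C:5]([N+](=O)[O-])=[CH2:7]>>C[C@:5]1([N+](=O)[O-])[CH2:3][N:8](C2CC2)[O:4][CH2:7]1`

As drawn, from left to right, either reaction is a 1,3-dipolar cycloaddition of a nitrone to an alkene.

The single change between the two structures is the group on the nitrone nitrogen N8: an ethyl group in the ethyl member, a cyclopropyl group in the cyclopropyl member. In both nitrones, N8 carries a formal positive charge, is double-bonded to the methylene carbon C3 and is singly bonded to O4, which carries a formal negative charge. The alkene partner is the same in both members: C5 bears a methyl group and a nitro group, and C7 is a methylene end. In each reaction two bonds form, C3-C5 and O4-C7. C3-N8 drops to a single bond, and C5-C7 drops to a single bond. The varied group stands on N8, which forms neither new bond and lies next to C3 and O4, the two nitrone atoms that do. The bonds within the group are the same on both sides of each drawn reaction. Each product is an isoxazolidine, a saturated ring of five atoms. The ring sequence is N8, C3, C5, C7, O4, with O4 joined back to N8. In the products, N8 is neutral and keeps its ethyl or cyclopropyl group, and C5 holds the methyl and nitro groups.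

Both members' barriers are counted from the separated molecules; a gap is called only where it is larger than 1.0 kcal/mol; each structure is the one optimised at B3LYP-D3(BJ)/def2-SVP, whatever the level of its energy; every barrier below is an electronic energy in the gas phase. For the ethyl member the barrier at M06-2X/def2-TZVP is 5.9 kcal/mol, for the cyclopropyl member it is 8.1 kcal/mol; between the two lies a gap of 2.2 kcal/mol, the ethyl member being the lower. The ethyl member comes to a barrier of 6.0 kcal/mol at ωB97M-V/def2-TZVP, the cyclopropyl member to one of 7.9 kcal/mol; between the two lies a gap of 1.9 kcal/mol, the ethyl member being the lower. With the change of level the ethyl member's barrier moves by +0.1 kcal/mol and the cyclopropyl member's by -0.2 kcal/mol; taken as the cyclopropyl member's barrier less the ethyl member's, the gap is +2.2 kcal/mol at M06-2X/def2-TZVP and +1.9 kcal/mol at ωB97M-V/def2-TZVP, a move of 0.3 kcal/mol. With 268 pairs of 330 reactions of this class counted, a single barrier moves by a median of 0.7 kcal/mol, the gap of a pair by a median of 0.2 kcal/mol, signs left aside; eight of ten gaps stay within 0.5 kcal/mol; where the gap is called at M06-2X/def2-TZVP, in 170 pairs, the order holds at ωB97M-V/def2-TZVP in 159, turns in none and is too close to call in 11; this pair is one of those counted. When a further pair of the class is taken up, carry the gap over from M06-2X/def2-TZVP to ωB97M-V/def2-TZVP unchanged and allow 0.5 kcal/mol, which covers eight cases of ten; a single barrier is another matter: its median move, 0.7 kcal/mol, is at least twice the gap's, 0.2 kcal/mol; these numbers leave aside how near either level comes to the truth. This pair's gap moves by 0.3 kcal/mol, within the allowance of 0.5 kcal/mol; and the order stands: the lower barrier is the ethyl member's at M06-2X/def2-TZVP and at ωB97M-V/def2-TZVP.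

How often such an estimate holds was counted on some computed cases of the class; for further cases it may hold less often.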